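`O=[S:6]1(=O)[CH2:9][CH:3]=[CH:2][CH:8]=[C:1](Br)[CH2:4]1>>O=[S:6]=O.Br[C:1](/[CH:8]=[CH:2]\[CH:3]=[CH2:9])=[CH2:4]`

`CO[C:1]1=[CH:8][CH:2]=[CH:3][CH2:9][S:6](=O)(=O)[CH2:4]1>>CO[C:1](/[CH:8]=[CH:2]\[CH:3]=[CH2:9])=[CH2:4].O=[S:6]=O`

The two reactions drawn here belong to one class: read from left to right, each is a cheletropic loss of sulfur dioxide from a 2,7-dihydrothiepine 1,1-dioxide to a hexa-1,3,5-triene whose middle double bond is cis along the chain.

The single change between the two structures is the group on C1: the bromo member carries a bromine atom there, the methoxy member a methoxy group joined through its oxygen. Each reactant is a seven-membered ring of one sulfur atom and six carbon atoms, with two oxygen atoms doubly bonded to the sulfur. Around the ring, S6 is bonded to the methylene carbon C9, C9 to C3, C3 doubly to C2, C2 to C8, C8 doubly to C1, C1 to the methylene carbon C4, and C4 back to S6. In both members, C9-S6 breaks and C4-S6 breaks, and the ring opens. C9-C3 rises to a double bond, C2-C8 rises to a double bond and C1-C4 rises to a double bond; C3-C2 drops to a single bond and C8-C1 drops to a single bond. C1 itself gains no neighbour and loses none; it is the direct neighbour of C4, one of the two carbon atoms that part from S6. The products are sulfur dioxide, which holds S6 and its two oxygen atoms, and an open chain running C4, C1, C8, C2, C3, C9, with the varied group on C1.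

Both members' barriers are counted from the reactant at its lowest located minimum; all barriers here are electronic energies in the gas phase; one set of geometries, from B3LYP-D3(BJ)/def2-SVP, serves both levels; gaps of 1.0 kcal/mol or less are left uncalled.

At B3LYP-D3(BJ)/def2-SVP the calculation gives 19.6 kcal/mol for the bromo member and 17.4 kcal/mol for the methoxy member; between the two lies a gap of 2.2 kcal/mol, the methoxy member being the lower.

The barriers at ωB97M-V/def2-TZVP are 36.2 kcal/mol for the bromo member and 34.6 kcal/mol for the methoxy member; between the two lies a gap of 1.6 kcal/mol, the methoxy member being the lower.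

The bromo member's barrier moves by +16.6 kcal/mol from B3LYP-D3(BJ)/def2-SVP to ωB97M-V/def2-TZVP, the methoxy member's by +17.2 kcal/mol; the gap between the two, counted as the methoxy member's barrier less the bromo member's, changes from -2.2 kcal/mol to -1.6 kcal/mol, by 0.6 kcal/mol.

Among 128 counted pairs that 92 reactions of the class form, the median size of a barrier's move is 17.0 kcal/mol, that of a gap's move 0.4 kcal/mol; 0.6 kcal/mol or less is the move of eight gaps in ten; where the gap is called at B3LYP-D3(BJ)/def2-SVP, in 67 pairs, the order holds at ωB97M-V/def2-TZVP in 59, turns in none and is too close to call in 8; the count takes in this pair too.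

As for a further pair of this class, the estimate of the gap at ωB97M-V/def2-TZVP is the gap at B3LYP-D3(BJ)/def2-SVP, to within 0.6 kcal/mol in eight cases of ten; the barriers themselves move at least twice as far: 17.0 kcal/mol in the median against 0.4 kcal/mol; the 0.6 kcal/mol comes from the spread of the gaps' moves and says nothing of the error of either level.

This pair's gap moves by 0.6 kcal/mol, within the allowance of 0.6 kcal/mol; the pair's order holds: the methoxy member has the lower barrier at B3LYP-D3(BJ)/def2-SVP and at ωB97M-V/def2-TZVP.

How often such an estimate holds was counted on some computed cases of the class; for further cases it may hold less often.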